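The case pairs `CC(=O)C=[N+]=[N-]` with `C=C(C)C=O`, and the labelled equation `CC(=O)[CH:5]=[N+:4]=[N-:8].C[C:7](C=O)=[CH2:3]>>CC(=O)[C@H:5]1[N:4]=[N:8][C@@:7](C)(C=O)[CH2:3]1` shows where each group sits. In the diazo partner, C5 carries one hydrogen and an acetyl group and is doubly bonded to N4, which bears the formal positive charge; N8, at the end of the chain, bears the formal negative charge. In the alkene partner, C3 is an unsubstituted methylene end, while C7 carries both a methyl group and a formyl group. Each partner thus has a carbonyl group directly attached to one of its reacting atoms.

The product `CC(=O)[C@@H:5]1[CH2:3][C@:7](C)(C=O)[N:8]=[N:4]1` is a five-membered ring made of C5, N4, N8, C7 and C3. Two bonds form: C5-C3 is a new bond between the acetyl-bearing carbon and the methylene end, and N8-C7 is a new bond between the terminal nitrogen and the carbon that bears methyl and formyl. As drawn, C5-N4 drops to a single bond and C3-C7 drops to a single bond, and C7 ends up with four non-hydrogen neighbours. The reacting atoms form a ring of five at the transition state.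

The drawings leave three things open. Where on the path does the transition state lie? How far has each of the two new bonds come there? Do the bond changes fall into one stage or into several?

Two conventions are needed to follow the path. For the energies, unless something else is named, an energy here is an electronic energy at B3LYP-D3(BJ)/def2-SVP in the gas phase, and a barrier is counted from the complex of the two partners. For the bonds, by bond order is meant the Wiberg bond order in the IAO basis.

On the reactant side of the summit, the two contacts between the partners are the thing to look at: at 26% of the stretch of the path in which the bonds change the electronic energy at B3LYP-D3(BJ)/def2-SVP in the gas phase is 13.4 kcal/mol above the complex of the two partners, with C5-C3 at 2.23 Å (bond order 0.29), N8-C7 at 2.49 Å (0.14). The location of the summit is then settled directly, as the transition state comes at 36% of the stretch of the path in which the bonds change. In the review's terms, judged by how far the bond changes have come, the transition state is early. For the two forming bonds at that geometry, C5-C3 is further along than N8-C7 at the transition state.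

The height of the summit comes out as a 14.5 kcal/mol barrier in electronic energy above the complex of the two partners at B3LYP-D3(BJ)/def2-SVP in the gas phase. A single-point evaluation on the same geometry yields a 16.9 kcal/mol barrier in electronic energy above the complex of the two partners at ωB97M-V/def2-TZVP//B3LYP-D3(BJ)/def2-SVP in the gas phase.

On the question of stages, along the path the bonds change in one stage. What remains is the product end of the stretch, where the same two contacts have become ring bonds and their lengths and bond orders are again the quantities to inspect: at 97% of the stretch of the path in which the bonds change the electronic energy at B3LYP-D3(BJ)/def2-SVP in the gas phase is 12.7 kcal/mol below the complex of the two partners, with C5-C3 at 1.56 Å (bond order 0.95), N8-C7 at 1.68 Å (0.82).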